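The ring of atoms in which the bonds change has five members at the saddle point, and naming them takes the step as drawn: `C[C:7](C#N)=[N+:2]=[N-:4].C/[CH:5]=[N:1]/c1ccccc1>>C[C@@:7]1(C#N)[N:2]=[N:4][N:1](c2ccccc2)[C@@H:5]1C`. The step drawn here, read from left to right, is a 1,3-dipolar cycloaddition of a diazo compound to an imine. Read along the diazo compound, the chain runs from C7 through N2 to N4. C7 carries a methyl group and a cyano group, N2 bears the formal positive charge, and N4 bears the formal negative one. The imine supplies C5, which carries a methyl group and a hydrogen, and N1, which carries the phenyl group. Those are the five atoms. Two bonds form, C7-C5 and N4-N1. C7-N2 drops to a single bond, and C5-N1 drops to a single bond.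

A drawing carries no energy, so what has to be known next is where the structures come from. The saddle point and the minima on both sides were optimised at B3LYP-D3(BJ)/def2-SVP, in the gas phase. Every other level met here is a single point on those same structures. That leaves three things to ask. How high is the barrier at the level of the optimisation? What is the reaction energy there? And how far does each number differ when the level changes while the structures stay as they are?

Energies are given in electronic energy at B3LYP-D3(BJ)/def2-SVP in the gas phase and a barrier is counted from the separated molecules, unless something else is named. The saddle point of this step stands at a barrier of 16.6 kcal/mol at B3LYP-D3(BJ)/def2-SVP in the gas phase, in electronic energy, above the separated molecules. The step as a whole comes with a -23.4 kcal/mol reaction energy at B3LYP-D3(BJ)/def2-SVP in the gas phase, in electronic energy, between the separate, relaxed molecules of the two sides.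

Is one level enough to quote a barrier? A sceptic wants to see the same structures at a second one. The next level in line brings a barrier of 25.0 kcal/mol at B3LYP/6-31G(d)//B3LYP-D3(BJ)/def2-SVP in the gas phase, in electronic energy, above the separated molecules. Going from B3LYP-D3(BJ)/def2-SVP to B3LYP/6-31G(d)//B3LYP-D3(BJ)/def2-SVP, in electronic energy in the gas phase, raises the barrier, counted from the separated molecules, by 8.4 kcal/mol. Does the reaction energy differ as well? The step as a whole now carries a -14.9 kcal/mol reaction energy at B3LYP/6-31G(d)//B3LYP-D3(BJ)/def2-SVP in the gas phase, in electronic energy, between the separate, relaxed molecules of the two sides.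

What does a third level say about the same saddle point? The calculation brings a barrier of 21.5 kcal/mol at M06-2X/def2-TZVP//B3LYP-D3(BJ)/def2-SVP in the gas phase, in electronic energy, above the separated molecules. Beside it stands a -23.6 kcal/mol reaction energy at M06-2X/def2-TZVP//B3LYP-D3(BJ)/def2-SVP in the gas phase, in electronic energy, between the separate, relaxed molecules of the two sides. Going from B3LYP-D3(BJ)/def2-SVP to M06-2X/def2-TZVP//B3LYP-D3(BJ)/def2-SVP, in electronic energy in the gas phase, raises the barrier, counted from the separated molecules, by 4.9 kcal/mol.

One more check remains, since the fourth level keeps the basis set of the third and changes the functional. What does that level give? The saddle point now stands at a barrier of 22.1 kcal/mol at ωB97X-D/def2-TZVP//B3LYP-D3(BJ)/def2-SVP in the gas phase, in electronic energy, above the separated molecules. The step as a whole carries a -24.7 kcal/mol reaction energy at ωB97X-D/def2-TZVP//B3LYP-D3(BJ)/def2-SVP in the gas phase, in electronic energy, between the separate, relaxed molecules of the two sides. Going from B3LYP-D3(BJ)/def2-SVP to ωB97X-D/def2-TZVP//B3LYP-D3(BJ)/def2-SVP, in electronic energy in the gas phase, raises the barrier, counted from the separated molecules, by 5.5 kcal/mol.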